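The forecaster could see the drawn structures, the bonds that change, the level, the medium and what was asked, but it could see no number from the calculation. The reaction as drawn: `c1c(OC)c(c(c[c:5]1[C:7](Cc1ccc(c(c1)OC)OC)=[CH2:4])OC)OC.C[CH:2]C>>COc1c(c[c:5]([C:7](Cc2ccc(OC)c(OC)c2)[CH2:4][CH:2](C)C)cc1OC)OC`. The drawing shows an addition of a carbon radical at the methylene end of a vinyl arene. On the left, C4 and C7 share the double bond, and C7 also carries the trimethoxyphenyl ring through C5 and a methylene group leading to the dimethoxyphenyl ring. C2 is the radical carbon of the isopropyl radical, flanked by two methyl groups. On the right, C4 is bonded to both C7 and C2, and C7 is the radical carbon. So C4-C2 forms and C4-C7 drops to a single bond.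

The forecaster reasoned that the radical centre would move to C7 and become tertiary and benzylic, with delocalisation into the ring at C5. The forecaster judged the step clearly exothermic, so it expected an early transition state with C2 far from C4. The forecaster expected little polar help from charge transfer, with a mildly nucleophilic radical meeting an alkene with an electron-rich aryl ring. The conjugated ring should lower the intrinsic barrier compared with a simple alkene, and the two methyl groups on C2 should add some cost. The forecaster expected that tightening the soft intermolecular motions at the transition state would add to the electronic barrier in free energy. The forecaster reasoned that the secondary radical and the stabilised product should favour a slightly long C4-C2 at that early transition state.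

Now the calculation. For everything below, barriers start from the two partners' complex, as gas-phase free energy (low modes after Grimme, 298 K, 1 atm). OrbMol v2 (a neural network potential) produced both geometries and energies.

How high is the step? The calculation puts it at a barrier of 9.6 kcal/mol. The blind forecast of 8.0 kcal/mol for the barrier lay 1.6 kcal/mol too low. The step also comes with a reaction energy that comes to -24.0 kcal/mol from start to end of the path. A single arrangement and conformer of the partners was followed, and a lower one is not ruled out.

Next, the bonds, one at a time. For the double bond, the three pictures show C4-C7 measuring 1.33 Å at the path's reactant end, C4-C7 at 1.36 Å at the saddle and C4-C7 at 1.50 Å at the path's end. The bond to the trimethoxyphenyl ring has C7-C5 at 1.49 Å at the start of the path, C7-C5 at 1.47 Å at the saddle point and C7-C5 at 1.42 Å at the path's end. The new bond comes last in these notes, with a C4-C2 separation of 1.54 Å in the path's last minimum and C4-C2 at 2.34 Å in the transition state. The forecast of 2.32 Å for C4-C2 was 0.02 Å too short. The potential imitates ωB97M-V with def2-TZVPD.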